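The reactant `C/[C:4](=[CH:3]/[C:8](c1ccc(C#N)cc1)=[O:2])[O:5][CH:9]=O` carries a formyl group on O5. O5 stands on C4, and C4 also bears a methyl group and a double bond to C3. C3 is joined to C8, which holds the carbonyl oxygen O2 and a benzene ring with a cyano group para to C8. The chain O5, C4, C3, C8, O2 links the two oxygens through three carbons, and the formyl carbon C9 is attached at one end of that chain. The step as drawn is `C/[C:4](=[CH:3]/[C:8](c1ccc(C#N)cc1)=[O:2])[O:5][CH:9]=O>>C[C:4](/[CH:3]=[C:8](/c1ccc(C#N)cc1)[O:2][CH:9]=O)=[O:5]`. As drawn, from left to right, this step is a 1,5-shift of an acyl group between the two oxygens of an enol ester of a 1,3-dicarbonyl compound.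

O2-C9 forms and O5-C9 breaks, so C9 ends up on O2. Along the chain, C4-O5 rises to a double bond, O2-C8 drops to a single bond, C8-C3 rises to a double bond and C3-C4 drops to a single bond. The methyl group stays on C4 and the ring with its cyano group stays on C8.

The two minima and the saddle point between them were optimised at B3LYP-D3(BJ)/def2-SVP in gas phase. Two further levels enter as single points on those geometries: B3LYP-D3(BJ)/6-31G(d) keeps the density functional and takes another basis set, and M06-2X/6-31G(d) has that basis set with another density functional. How high does the saddle point stand above the reactant at each of the three levels? How far apart do the levels place it? What energy separates the two sides of the step?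

For the energies that come now, unless something else is named, an energy here is an electronic energy at B3LYP-D3(BJ)/def2-SVP in the gas phase, and a barrier is counted from the reactant at its lowest located minimum. The change of basis set stands at the head of the list: set against B3LYP-D3(BJ)/def2-SVP, B3LYP-D3(BJ)/6-31G(d)//B3LYP-D3(BJ)/def2-SVP moves the barrier, counted from the reactant at its lowest located minimum, by 0.6 kcal/mol, which counts as about the same, both in electronic energy in the gas phase. For the remaining level, set against B3LYP-D3(BJ)/def2-SVP, M06-2X/6-31G(d)//B3LYP-D3(BJ)/def2-SVP raises the barrier, counted from the reactant at its lowest located minimum, by 3.3 kcal/mol, both in electronic energy in the gas phase. Now the barriers themselves, in the calculation: with the saddle point and the minima on both sides kept as optimised at B3LYP-D3(BJ)/def2-SVP, the barrier in electronic energy above the reactant at its lowest located minimum in the gas phase comes to 10.6 kcal/mol at B3LYP-D3(BJ)/def2-SVP, 10.0 kcal/mol at B3LYP-D3(BJ)/6-31G(d) and 13.9 kcal/mol at M06-2X/6-31G(d).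

The two ends of the path remain. The step carries a reaction energy of 0.4 kcal/mol in electronic energy between the separate, relaxed molecules of the two sides at B3LYP-D3(BJ)/def2-SVP in the gas phase. Next stands a reaction energy of 0.3 kcal/mol in electronic energy between the separate, relaxed molecules of the two sides at B3LYP-D3(BJ)/6-31G(d)//B3LYP-D3(BJ)/def2-SVP in the gas phase. The list closes with a reaction energy of 0.6 kcal/mol in electronic energy between the separate, relaxed molecules of the two sides at M06-2X/6-31G(d)//B3LYP-D3(BJ)/def2-SVP in the gas phase.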